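Question: for the endo addition of a nitroso compound across a methylthio-substituted furan, how high is the barrier, how long are the two new bonds at the saddle point, and where along the way does that saddle point stand?

The forecaster thought at once of a hetero-Diels-Alder cycloaddition. It pictured the furan carbons as the diene and the nitrogen-oxygen double bond as the dienophile. To fix the names: partner A is `CS[c:6]1[cH:2][cH:9][cH:4]o1`, which bears C2, C4, C6 and C9, and partner B is `C[N:3]=[O:5]`, which bears N3 and O5. As drawn, the reaction is `CS[c:6]1o[cH:4][cH:9][cH:2]1.C[N:3]=[O:5]>>CS[C@:6]12O[C@H:4]([CH:9]=[CH:2]1)[N:3](C)[O:5]2`. The methylthio group stands on C6, next to the ring oxygen, and C4 at the other side of that oxygen bears a hydrogen. C4-N3 forms and C6-O5 forms, and the furan oxygen ends up as a bridge in the bicyclic product `CS[C@@]12C=C[C@@H](O1)N(C)O2`. The reacting atoms make up a ring of six at the transition state.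

The forecaster reasoned that the sulfur substituent would feed electron density into the diene and that the reactive character would gather at the unsubstituted terminus. It reasoned that the nitroso group would be strongly electrophilic, with nitrogen as its electron-poor site. The contact between that terminus and nitrogen was therefore expected to be the more developed one, and the contact at the substituted carbon was expected to be noticeably longer. For the barrier, the forecaster argued that a nitroso dienophile should keep the cost down. It thought that the furan would have to pay for giving up the stabilization of its ring, and that the sulfur donor would offset part of that price. The forecaster judged that the reaction would release some energy without releasing a great deal, and that the forming bonds would still be fairly extended. From this it concluded that the saddle point would be central.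

Now to the optimised structure, beginning with the bond to nitrogen. At the saddle point the geometry has C4-N3 at 1.62 Å at the transition state, against C4-N3 at 1.50 Å at the product end of the path. The blind forecast of 2.05 Å for C4-N3 at the transition state came out 0.43 Å too long. The bond to oxygen comes next: the same structure shows C6-O5 at 2.09 Å, and the path ends with C6-O5 at 1.46 Å at the product end of the path. On this second distance, the blind forecast of 2.35 Å for C6-O5 at the transition state came out 0.26 Å too long.

How far has each bond come in terms of bond order? A word on definitions is needed here: the charges are IAO charges and the bond orders are of Wiberg's kind, in the IAO basis, at B3LYP-D3(BJ)/def2-SVP. By that measure C4-N3 has covered 81% of the way to its product bond order at the transition state, while C6-O5 has covered 35% of the way to its product bond order. As for the pair, on average the two forming bonds stand at 58% of their change in bond order. Regarding the place of the saddle point, the blind forecast that the transition state would be central holds: the saddle point is central.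

The electrons can be followed as well. Across the two molecules, partner A has given up 0.34 e of charge at the transition state. On the nitroso oxygen the analysis finds O5 with a charge of -0.25 e at the reactant end of the path and O5 with a charge of -0.44 e at the transition state.

The energies remain. Their convention is this: what follows is electronic energy at ωB97M-V/def2-TZVP on geometries from B3LYP-D3(BJ)/def2-SVP in the gas phase wherever nothing else is named, with each barrier counted from the separated molecules. For the whole reaction the calculation gives a reaction energy in electronic energy between the separate, relaxed molecules of the two sides at ωB97M-V/def2-TZVP//B3LYP-D3(BJ)/def2-SVP in the gas phase that comes to -6.0 kcal/mol. The climb to the saddle point comes out as a 15.2 kcal/mol barrier in electronic energy above the separated molecules at ωB97M-V/def2-TZVP//B3LYP-D3(BJ)/def2-SVP in the gas phase. The blind forecast of 14.0 kcal/mol for the barrier in electronic energy above the separated molecules at ωB97M-V/def2-TZVP//B3LYP-D3(BJ)/def2-SVP in the gas phase came out 1.2 kcal/mol too low, which counts as a hit.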